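`N#CC[N:2]=[N+:1]=[N-:8].C[C:4]#[C:9]C#N`

Two bonds have to be made here, N2-C9 and N8-C4, and none has to be cut outright. The azide is `N#CC[N:2]=[N+:1]=[N-:8]`. N2 is the nitrogen that carries the cyanomethyl group, N1 is the central nitrogen with the formal positive charge, and N8 is the terminal nitrogen with the formal negative charge. The alkyne is `C[C:4]#[C:9]C#N`. C4 bears the methyl group and C9 bears the cyano group. The product is `C[c:4]1[n:8][n:1][n:2](CC#N)[c:9]1C#N`, a five-membered ring of three nitrogens and two carbons. In that ring the substituted nitrogen N2 is joined to the cyano-bearing carbon C9, and the terminal nitrogen N8 is joined to the methyl-bearing carbon C4. The triple bond between C9 and C4 ends up as a ring bond, and the link between N1 and N8 becomes a ring bond as well.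

That leaves a handful of practical questions. How high is the climb? Where along the path does the top of it lie? How long are the two new bonds at that top, and has one of them come further than the other? Is there any stop on the way to the ring?

Two conventions come in ahead of any number. On the energies, what follows is electronic energy at B3LYP-D3(BJ)/def2-SVP in the gas phase wherever nothing else is named, with each barrier counted from the complex of the two partners. On the bonds, the bond orders are of Wiberg's kind, in the IAO basis.

The stop on the way is dealt with quickly: the path runs in one stage. What remains is to walk along that single path and look at the two gaps between the partners, the one from N2 to C9 and the one from N8 to C4.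

The place to look at them is the top of the energy profile, where the two nitrogen ends face the two alkyne carbons. In the calculation, 31% into the stretch of the path in which the bonds change, the electronic energy at B3LYP-D3(BJ)/def2-SVP in the gas phase stands at 21.0 kcal/mol above the complex of the two partners; N2-C9 is 2.20 Å long (bond order 0.25), N8-C4 is 2.12 Å long (0.32). Whether either gap has closed further than the other can be asked of this same point, and the computed bond orders say that at the transition state, N8-C4 and N2-C9 are about equally far along. As to where this top stands in the run of bond changes, judged by how far the bond changes have come, the transition state is early.

Now the height of the climb itself. The geometry level gives a barrier in electronic energy above the complex of the two partners at B3LYP-D3(BJ)/def2-SVP in the gas phase that comes to 21.0 kcal/mol. A single-point energy on the same structures gives a barrier in electronic energy above the complex of the two partners at ωB97M-V/def2-TZVP//B3LYP-D3(BJ)/def2-SVP in the gas phase that comes to 24.1 kcal/mol.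

What is left is the far side of the hill. There the things to watch are again the two nitrogen-carbon distances, now as ring bonds, and the energy relative to the starting complex. Close to the product end, 98% into the stretch of the path in which the bonds change, the electronic energy at B3LYP-D3(BJ)/def2-SVP in the gas phase stands at 45.4 kcal/mol below the complex of the two partners; N2-C9 is 1.46 Å long (bond order 1.10), N8-C4 is 1.40 Å long (1.27).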